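`c1ccc(c([S:2][CH2:6][C:4](=[O:3])[N:7]([CH2:1]c2sc(nn2)N)[CH2:5]c2ccc(C#N)cc2)c1)Cl`

The part that moves is the bond C4-N7 in this molecule: `c1ccc(c([S:2][CH2:6][C:4](=[O:3])[N:7]([CH2:1]c2sc(nn2)N)[CH2:5]c2ccc(C#N)cc2)c1)Cl`. No bond forms or breaks: this is a turn about the bond from carbon to nitrogen of a tertiary amide. Nitrogen N7 carries two methylene arms, C5 leading to a benzene ring with a nitrile group and C1 leading to a thiadiazole ring with an amino group. Carbonyl carbon C4 bears C6, and S2 links C6 to a chlorinated benzene ring. The origin of energies and structures is a neural network potential named OrbMol v2.

The forecaster read C4-N7 as the partial double bond of a tertiary amide and took the loss of nitrogen's donation into the carbonyl as the main cost of turning, starting from the barrier of a simple dialkyl amide in the gas phase. It reasoned that the two methylene-linked groups on N7 crowded the planar form, raising the ground state and trimming the barrier. The electron-poor thiadiazole on C1, and also the cyanobenzyl group on C5, seemed to make nitrogen a weaker donor, which pushed the same way. The sulfur on C6 pushed the other way by withdrawing a little from the carbonyl, and its side chain could fold to give dispersion contacts in either state. For the two rotamers, which differed only in which methylene sat next to O3, the acidic C1 hydrogens favoured the end form, but repulsion from the ring nitrogens and the loss of folded contacts led the forecaster to place the end slightly above the start. At the saddle it pictured nitrogen pyramidalizing and conjugation lost, with the axis stretching.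

Barriers count from the starting form, as gas-phase electronic energy. The path crosses a saddle point 20.0 kcal/mol above the start. The path began from a single starting conformer. The step ends 1.8 kcal/mol above its start, which leaves a return barrier of 18.2 kcal/mol.

C5 and C1 trade places: C5 is on the side of O3 in the first minimum, C1 in the second minimum. In the first minimum the torsion angle O3-C4-N7-C5 is about 5°, at the saddle point 65°, in the second minimum about 160°. At the transition state the torsion O3-C4-N7-C1 comes to -66°; it is about 170° in the first minimum and about 0° in the second minimum. At the transition state C5 and C1 straddle the carbonyl plane and lean toward O3. Only one of the two paths over the top was calculated. C4-N7 runs from 1.37 Å through 1.43 Å at the transition state to 1.37 Å. C4-O3 goes from 1.22 Å through 1.20 Å at the saddle point to 1.22 Å. The sum of the three bond angles at N7 is 358° in the first minimum, about 340° at the saddle and 356° in the second minimum. The group joined through C4-C6 turns as well: the torsion angle N7-C4-C6-S2 moves from about 105° in the first minimum to -2° at the saddle and to about -65° in the second minimum. The potential imitates ωB97M-V with def2-TZVPD.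

The forecast can now be set beside these results. On the barrier the forecaster offered 16.0 kcal/mol, which is 4.0 kcal/mol too low. The guess of 0.5 kcal/mol for the end minus the start came out 1.3 kcal/mol too low. For the axis at the transition state the guess stood at 1.45 Å, 0.02 Å too long.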